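`C[C:5](C)=[S+:2][O-:4].CC[C:1]#[CH:8]`

Two methyl groups sit on C5 of the sulfine, whose chain runs on through S2, with its formal positive charge, to O4, with its formal negative charge; in the alkyne an ethyl group sits on C1 and a hydrogen on C8: `C[C:5](C)=[S+:2][O-:4].CC[C:1]#[CH:8]>>CC[C:1]1=[CH:8][C:5](C)(C)[S:2][O:4]1`. As drawn, from left to right, this step is a 1,3-dipolar cycloaddition of a sulfine (a thiocarbonyl oxide) to an alkyne. Two bonds form, C5-C8 and O4-C1, and they close a ring of five atoms that holds C1, C8, C5, S2 and O4. C5-S2 drops to a single bond, and the carbon-carbon triple bond of the alkyne becomes a double bond.

The forecaster reasoned that pairing C5 with the unsubstituted C8 and O4 with the ethyl-bearing C1 would spare the transition state a penalty from these groups. It judged C5 to be the nucleophilic end and C8 the more electrophilic site, probably mistakenly, since a sulfine's nucleophilic end is usually its oxygen and C8 is the more electron-rich carbon of the triple bond. The forecaster expected C5 to add a little to the barrier as it pyramidalizes. The forecaster thought a stiff alkyne should demand more bending than an alkene and add to the barrier further. For the energy of the whole step, the forecaster reasoned that two new bonds would replace one bond of the alkyne and the second bond between C5 and S2. It expected the weak sulfur-oxygen single bond and the endocyclic double bond to cost something. The forecaster concluded that turning an alkyne into an alkene with two new bonds should still make the step energetically favourable.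

What follows is electronic energy at ωB97M-V/def2-TZVP on geometries from B3LYP-D3(BJ)/def2-SVP in the gas phase wherever nothing else is named, with each barrier counted from the separated molecules. The calculation finds a 23.1 kcal/mol barrier in electronic energy above the separated molecules at ωB97M-V/def2-TZVP//B3LYP-D3(BJ)/def2-SVP in the gas phase. For this barrier, the blind forecast of 20.0 kcal/mol for the barrier in electronic energy above the separated molecules at ωB97M-V/def2-TZVP//B3LYP-D3(BJ)/def2-SVP in the gas phase was 3.1 kcal/mol too low. Zero-point energy yields a 24.0 kcal/mol barrier in electronic energy with zero-point energy above the separated molecules at ωB97M-V/def2-TZVP//B3LYP-D3(BJ)/def2-SVP in the gas phase. The enthalpy of activation is the difference in enthalpy between the saddle point and the starting point, and it holds the electronic energy, the zero-point energy and the thermal energy of motion. Enthalpy gives a 23.4 kcal/mol barrier in enthalpy above the separated molecules at ωB97M-V/def2-TZVP//B3LYP-D3(BJ)/def2-SVP in the gas phase. Free energy comes to a 36.6 kcal/mol barrier in free energy (harmonic, 1 atm) above the separated molecules at ωB97M-V/def2-TZVP//B3LYP-D3(BJ)/def2-SVP in the gas phase. Treating the low modes after Grimme gives a 37.0 kcal/mol barrier in free energy (low modes after Grimme, 1 atm) above the separated molecules at ωB97M-V/def2-TZVP//B3LYP-D3(BJ)/def2-SVP in the gas phase. A different standard state gives a 34.7 kcal/mol barrier in free energy (harmonic, 1 M) above the separated molecules at ωB97M-V/def2-TZVP//B3LYP-D3(BJ)/def2-SVP in the gas phase, and in the Grimme treatment a 35.1 kcal/mol barrier in free energy (low modes after Grimme, 1 M) above the separated molecules at ωB97M-V/def2-TZVP//B3LYP-D3(BJ)/def2-SVP in the gas phase.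

A second starting point is the complex that the two partners form, and from there the calculation has a 28.0 kcal/mol barrier in electronic energy above the complex of the two partners at ωB97M-V/def2-TZVP//B3LYP-D3(BJ)/def2-SVP in the gas phase. In free energy that zero carries a 31.0 kcal/mol barrier in free energy (harmonic, 1 atm) above the complex of the two partners at ωB97M-V/def2-TZVP//B3LYP-D3(BJ)/def2-SVP in the gas phase. Counted from the complex of the two partners the barrier in electronic energy at B3LYP-D3(BJ)/def2-SVP in the gas phase is 7.6 kcal/mol higher than counted from the separated molecules. Keep basis-set superposition in mind: with a double-zeta basis, partners that sit close use each other's basis functions, so the complex and the saddle point both come out a few kcal/mol too low relative to the separated molecules.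

The step has a -52.8 kcal/mol reaction energy in electronic energy between the minima at the two ends of the path at B3LYP-D3(BJ)/def2-SVP in the gas phase. It has a -44.5 kcal/mol reaction energy in electronic energy between the minima at the two ends of the path at ωB97M-V/def2-TZVP//B3LYP-D3(BJ)/def2-SVP in the gas phase. It also has a -49.2 kcal/mol reaction energy in electronic energy between the separate, relaxed molecules of the two sides at ωB97M-V/def2-TZVP//B3LYP-D3(BJ)/def2-SVP in the gas phase. The blind forecast of -42.0 kcal/mol for the reaction energy in electronic energy between the separate, relaxed molecules of the two sides at ωB97M-V/def2-TZVP//B3LYP-D3(BJ)/def2-SVP in the gas phase was 7.2 kcal/mol too high.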